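How does this alkyne react with boron trichloride, and how far does its barrier depend on the method of calculation?

Start with what sits at the reacting atoms in `C[C:8]#[CH:3].Cl[B:4](Cl)[Cl:5]>>C/[C:8](=[CH:3]/[B:4](Cl)Cl)[Cl:5]`. In propyne, C3 is the alkyne end and bears one hydrogen, and C8 bears the methyl group. In boron trichloride, B4 bears three chlorine atoms, and Cl5 is one of them. As drawn, from left to right, this step is a haloboration of an alkyne, boron and the halogen adding to one side over four centres. Between the two molecules, the C3-B4 bond forms at the alkyne end. The C8-Cl5 bond forms at the carbon with the methyl group, and the B4-Cl5 bond breaks. The C3-C8 triple bond drops to a double bond. New in the product are the dichloroboryl group on C3 and Cl5 on C8, drawn on the same side of that double bond.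

On geometries from B3LYP-D3(BJ)/def2-SVP throughout: electronic energies in the gas phase, with barriers from the separated molecules. This step's barrier is 15.7 kcal/mol at M06-2X/def2-TZVP and 13.0 kcal/mol at ωB97M-V/def2-TZVP: it moves by -2.7 kcal/mol. That move has a median of -2.4 kcal/mol in its class (53 steps computed alike) and runs from -3.1 kcal/mol to -1.9 kcal/mol in eight of ten: this step lies inside that span. The rule to carry over to a next step of this class computed alike: barrier at M06-2X/def2-TZVP plus the class's median gives the barrier at ωB97M-V/def2-TZVP, within 0.7 kcal/mol for eight of ten or more of the steps counted. With nothing added this step's barrier at M06-2X/def2-TZVP lies 2.7 kcal/mol from the one at ωB97M-V/def2-TZVP; the class's median brings it to 13.3 kcal/mol, which is 0.3 kcal/mol off: within the allowance. This step is itself among the 53 steps counted.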